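In `[CH:3]#[N+:9][NH-:4]` three heavy atoms stand in a row: C3, which carries one hydrogen, the central N9 with a formal positive charge, and N4, which carries one hydrogen and a formal negative charge. In `COC[CH:6]=[CH2:7]` the double bond joins C6 and C7. C7 is an unsubstituted methylene end, while C6 bears one hydrogen and the methoxymethyl group.

Which bonds must change to reach `COC[C@H:6]1[CH:3]=[N:9][NH:4][CH2:7]1`? C3-C6 forms and N4-C7 forms. The bond C3-N9 is drawn triple on the reactant side and double in the product, and C6-C7 drops to a single bond. The product as drawn is a ring of five atoms, with the methoxymethyl group on a stereocentre next to the carbon-nitrogen double bond.

What does the saddle point look like? In the optimised structure the reacting atoms C3, N9, N4, C7 and C6 form a ring of five atoms. This geometry, like the minima on both sides, was found at B3LYP-D3(BJ)/def2-SVP in the gas phase; each further level is a single point on these structures.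

How is the energy counted? Throughout, energies are given in electronic energy at B3LYP-D3(BJ)/def2-SVP in the gas phase, unless something else is named, and a barrier is counted from the separated molecules.

What happens to the barrier when the same functional and basis set are taken without the dispersion correction? According to the single points, going from B3LYP-D3(BJ)/def2-SVP to B3LYP/def2-SVP//B3LYP-D3(BJ)/def2-SVP, in electronic energy in the gas phase, raises the barrier, counted from the separated molecules, by 5.4 kcal/mol.

And what comes of the change to the other named level? Here going from B3LYP-D3(BJ)/def2-SVP to M06-2X/6-311+G(d,p)//B3LYP-D3(BJ)/def2-SVP, in electronic energy in the gas phase, raises the barrier, counted from the separated molecules, by 1.8 kcal/mol.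

How high, then, does the saddle point stand at each of the three levels? For this one step, the barrier in electronic energy above the separated molecules in the gas phase, always with the saddle point and the minima on both sides as optimised at B3LYP-D3(BJ)/def2-SVP, comes to 3.6 kcal/mol at B3LYP-D3(BJ)/def2-SVP, 9.0 kcal/mol at B3LYP/def2-SVP and 5.4 kcal/mol at M06-2X/6-311+G(d,p).

What does the ring closure give back at the geometry's own level? The computed result is a reaction energy in electronic energy between the separate, relaxed molecules of the two sides at B3LYP-D3(BJ)/def2-SVP in the gas phase that comes to -63.5 kcal/mol.

The next level yields a reaction energy in electronic energy between the separate, relaxed molecules of the two sides at B3LYP/def2-SVP//B3LYP-D3(BJ)/def2-SVP in the gas phase that comes to -58.5 kcal/mol.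

For the third level the calculation finds a reaction energy in electronic energy between the separate, relaxed molecules of the two sides at M06-2X/6-311+G(d,p)//B3LYP-D3(BJ)/def2-SVP in the gas phase that comes to -67.9 kcal/mol.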